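Which bonds have to be made and broken in the step `C[c:3]1[n:11][n:8][cH:5][n:2][n:6]1.C[C:10]#[CH:7]>>C[C@:3]12[N:11]=[N:8][C@H:5]([N:2]=[N:6]1)[C:10](C)=[CH:7]2`, and what sits at the atoms that react? As drawn, from left to right, this step is a Diels-Alder reaction of an azine with an alkyne. C3-C7 and C5-C10 are the two new bonds. No pair of bonded atoms comes apart in this step; the remaining changes are changes of bond multiplicity. The azine, `C[c:3]1[n:11][n:8][cH:5][n:2][n:6]1`, is a six-membered ring of four nitrogen atoms and two carbon atoms. C3 bears a methyl group and C5 a hydrogen, and these two carbons stand opposite each other in the ring, with N11 and N8 on one side and N6 and N2 on the other. The alkyne, `[CH:7]#[C:10]C`, is propyne: C10 carries the methyl group and C7 the hydrogen. Each new bond joins a carbon with a methyl group to a carbon with a hydrogen. C7-C10 drops to a double bond. C3-N6, C3-N11, N2-C5 and N8-C5 each drop to a single bond. N6-N2 and N11-N8 each rise to a double bond. The product, `C[C:10]1=[CH:7][C@:3]2(C)[N:6]=[N:2][C@H:5]1[N:8]=[N:11]2`, is one bicyclic molecule with C3 and C5 as bridgeheads, linked by three bridges of two atoms each: N6 and N2, N11 and N8, C7 and C10. In it, C3 is bonded to its methyl carbon, N6, N11 and C7, and C5 to its hydrogen, N2, N8 and C10. Both levels are run on one set of geometries, from B3LYP-D3(BJ)/def2-SVP; each reaction energy is taken between the separate, relaxed molecules of the two sides; electronic energies in the gas phase are used throughout. This step's reaction energy is -39.1 kcal/mol at B3LYP-D3(BJ)/def2-SVP and -34.4 kcal/mol at B3LYP-D3(BJ)/def2-TZVP; that is a shift of +4.7 kcal/mol. In this class, with 182 steps counted, the same change of level shifts the reaction energy by +5.2 kcal/mol in the median, by +4.1 kcal/mol to +6.1 kcal/mol in eight of ten; among those counted, this step lies inside that span. For a further step in this class, the estimate of the reaction energy at B3LYP-D3(BJ)/def2-TZVP is the value at B3LYP-D3(BJ)/def2-SVP plus 5.2 kcal/mol, with a margin of 1.1 kcal/mol (how far that span reaches from its median); such a margin covers the move from one level to the other and says nothing of the error left at the second. For this step the rule yields -39.1 kcal/mol plus 5.2 kcal/mol, that is -33.9 kcal/mol; the calculation at B3LYP-D3(BJ)/def2-TZVP has -34.4 kcal/mol, 0.5 kcal/mol away, inside the margin; if the 5.2 kcal/mol is left out, the gap comes to 4.7 kcal/mol.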